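How far along its path does the saddle point of this step lie, and where does that place it among the steps of its class?

At the reactant end of the path, before any bond has started to change, the two partners are diazoethane and acrylamide. The step as drawn is `C[CH:4]=[N+:2]=[N-:7].NC(=O)[CH:8]=[CH2:5]>>C[C@H:4]1[N:2]=[N:7][CH2:5][C@@H:8]1C(N)=O`. The step drawn here, read from left to right, is a 1,3-dipolar cycloaddition of a diazo compound to an alkene.

Diazoethane holds a chain of three heavy atoms that carries the reacting ends. C4 bears a methyl group and one hydrogen, and a double bond joins it to N2. N2 carries the formal positive charge, and a double bond joins it to N7, the terminal nitrogen, which carries the formal negative charge. Acrylamide has a carbon-carbon double bond between C8 and C5. C5 is the unsubstituted end, a methylene with two hydrogens. C8 bears one hydrogen and the primary amide group, which is attached through its carbonyl carbon, so that carbonyl carbon stands next to a reacting atom.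

Two bonds form in this step, and each joins one partner to the other. C4-C8 forms between the substituted carbon of the diazo compound and the substituted carbon of the alkene. N7-C5 forms between the terminal nitrogen and the methylene end. C4-N2 drops to a single bond, and C8-C5 drops to a single bond. Between N2 and N7 the drawn structures show a double bond on both sides, and the formal charges on these two atoms are gone from the product.

The product is a neutral five-membered ring that runs C4, N2, N7, C5, C8 and back to C4. In it C4 and C8 are neighbours, C4 bearing the methyl group and C8 the amide group, and each is a stereocentre as drawn. C5 is a ring methylene between N7 and C8. At the saddle point the reacting atoms form a ring of five atoms.

Counted from the complex of the two partners, the energies are electronic, at B3LYP-D3(BJ)/def2-SVP in the gas phase; how far a bond has come is measured by the share made of its change in Wiberg bond order from end to end of the path. The step has a barrier of 12.3 kcal/mol and a reaction energy of -29.3 kcal/mol. At the saddle point C4-C8 measures 2.23 Å (bond order 0.33) and N7-C5 measures 2.24 Å (bond order 0.34). The 657 steps of its class, computed alike, have a median of 34% for how far the two forming bonds have come at the saddle point, and eight of ten lie between 27% and 39%; here it is 33% on the mean: this step lies inside that span. Of these steps the half with a reaction energy of -23.3 kcal/mol or under has its saddle points at a median of 32%, the other half at 37%: in this class the bonds have come less far at the saddle points of the more downhill steps; this step is of the more downhill half. Beside two other classes computed alike, from the most downhill on, each with its median reaction energy and the median of how far the bonds have come at its saddle points: an addition of a singlet carbene to an alkyne (a cyclopropene forms), 45 steps: -66.8 kcal/mol, 26%; this step's class, 657 steps: -23.3 kcal/mol, 34%; a loss of dihydrogen from a five-membered ring (a 1,4-elimination across the ring), 128 steps: +10.1 kcal/mol, 47%. Within 7 points of the median of this step's class: there lie eight of ten or more of its steps, and so much a next step of the class has to allow for; less far the more downhill that next step is. B3LYP-D3(BJ)/def2-SVP puts this step's reaction energy too high: on the same geometries ωB97M-V/def2-TZVP gives -37.0 kcal/mol. At ωB97M-V/def2-TZVP the median reaction energy for this step's class would be about -31 kcal/mol in place of -23.3 kcal/mol.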